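`C=CC[N+:4](=[CH2:5])[O-:1].C1CC1[CH:2]=[CH2:3]>>C=CC[N:4]1[CH2:5][CH2:3][C@@H:2](C2CC2)[O:1]1`

`C=CC[N+:4](=[CH2:5])[O-:1].CC(=O)O[CH:2]=[CH2:3]>>C=CC[N:4]1[CH2:5][CH2:3][C@H:2](OC(C)=O)[O:1]1`

The two reactions drawn here belong to one class: read from left to right, each is a 1,3-dipolar cycloaddition of a nitrone to an alkene.

The single change between the two structures is the group on C2: the cyclopropyl member carries a cyclopropyl ring there, joined through one of its ring carbons, and the acetoxy member carries an acetoxy group, joined through its ester oxygen. The nitrone is the same molecule in both reactions. Its N4 is formally positive, doubly bonded to the methylene carbon C5 and singly bonded to the formally negative O1. N4 also bears an allyl group, whose carbon-carbon double bond takes no part in the bond changes as drawn. The partner in each member is a terminal alkene, with C3 as its unsubstituted methylene end and C2 as the carbon bearing the group. In both reactions two bonds form, C5-C3 and O1-C2. C5-N4 drops to a single bond, C3-C2 drops to a single bond, and no bond breaks as drawn. The varied group thus stands directly on an atom at which a new bond forms, and next to C3. Each product is a neutral, saturated five-membered ring of O1, N4, C5, C3 and C2, with the allyl group on N4 and the varied group on C2.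

The barriers are given in electronic energy, in the gas phase; each structure is the one optimised at B3LYP-D3(BJ)/def2-SVP, whatever the level of its energy; both members' barriers are counted from the separated molecules; no lower barrier is named where the two lie within 1.0 kcal/mol. The members are compared by their endo transition states, and the exo ones are left out.

For the cyclopropyl member the barrier at B3LYP-D3(BJ)/def2-SVP is 7.4 kcal/mol, for the acetoxy member it is 7.3 kcal/mol; with 0.1 kcal/mol between the two, the barriers are too close to call.

The barriers at ωB97M-V/def2-TZVP are 12.8 kcal/mol for the cyclopropyl member and 14.7 kcal/mol for the acetoxy member, a gap of 1.9 kcal/mol with the cyclopropyl member as the lower.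

Set against B3LYP-D3(BJ)/def2-SVP, ωB97M-V/def2-TZVP moves the cyclopropyl member's barrier by +5.4 kcal/mol and the acetoxy member's by +7.4 kcal/mol; the acetoxy member's barrier less the cyclopropyl member's makes a gap of -0.1 kcal/mol before the change and of +1.9 kcal/mol after, a move of 2.0 kcal/mol.

Among 153 counted pairs that 197 reactions of the class form, 5.3 kcal/mol is the median size of a barrier's move and 0.6 kcal/mol that of a gap's; eight of ten gaps move by 1.2 kcal/mol or less; of the 94 pairs whose gap is called at B3LYP-D3(BJ)/def2-SVP, the order at ωB97M-V/def2-TZVP is the same in 70, the reverse in none and too close to call in 24; the count takes in this pair too.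

For a further pair of this class, take the gap at B3LYP-D3(BJ)/def2-SVP as the estimate of the gap at ωB97M-V/def2-TZVP, usually to within 1.2 kcal/mol; a barrier by itself moves by 5.3 kcal/mol in the median, at least twice as far as a gap (0.6 kcal/mol); what is counted is what the change of level does to a pair's gap, not the error of either level.

Here the gap moves by 2.0 kcal/mol, which is beyond the allowance of 1.2 kcal/mol; at B3LYP-D3(BJ)/def2-SVP the two are too close to call; at ωB97M-V/def2-TZVP the cyclopropyl member has the lower barrier.

How often such an estimate holds was counted on some computed cases of the class; for further cases it may hold less often.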